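Note to self: one saddle point, several numbers that all get called the barrier.

Start with the drawing: `CCC[C:7]1=[CH:2][CH:5]=[C:13](C)[CH2:10][CH2:1]1.Cl[C:9]#[CH:8]>>CCC[c:7]1[cH:2][cH:5][c:13](C)[cH:10][cH:1]1.Cl[CH:9]=[CH2:8]`. The ring of `CCC[C:7]1=[CH:2][CH:5]=[C:13](C)[CH2:10][CH2:1]1` has six carbons. C10 and C1 are the two methylene carbons, and they are bonded to each other. Each one carries a hydrogen that moves: H10 on C10, H1 on C1. C10 is bonded to C13, which bears the methyl group, and C1 is bonded to C7, which bears the propyl group. In `[CH:8]#[C:9]Cl`, C9 bears the chlorine and C8 bears a hydrogen. In this step, C10-H10 and C1-H1 break, while H10-C8 and H1-C9 form. So the methylene carbon next to the propyl-bearing carbon hands its hydrogen to the chlorine-bearing end of the alkyne. C8-C9 goes from triple to double as drawn.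

As drawn, from left to right, this step is a transfer of two hydrogens from a cyclohexadiene to an alkyne, drawn as one step.

Now the questions for this step. How high is the saddle point? Which kind of energy goes with the number I quote? Does the count begin at the separated molecules or at the complex?

Convention for these notes: the level is ωB97M-V/def2-TZVP//B3LYP-D3(BJ)/def2-SVP in the gas phase, the energies are given in electronic energy and a barrier is counted from the separated molecules, unless something else is named. On that footing the calculation has a barrier that comes to 32.4 kcal/mol above the separated molecules, in electronic energy at ωB97M-V/def2-TZVP//B3LYP-D3(BJ)/def2-SVP in the gas phase.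

Now through the kinds of energy, one at a time. Zero-point energy is the vibrational energy that a molecule keeps even in its lowest vibrational state. With that term included, the step has a barrier that comes to 29.5 kcal/mol above the separated molecules, in electronic energy with zero-point energy at ωB97M-V/def2-TZVP//B3LYP-D3(BJ)/def2-SVP in the gas phase. Enthalpy is next, and the saddle point stands at a barrier that comes to 29.0 kcal/mol above the separated molecules, in enthalpy at ωB97M-V/def2-TZVP//B3LYP-D3(BJ)/def2-SVP in the gas phase. Free energy comes after that, with a barrier that comes to 39.8 kcal/mol above the separated molecules, in free energy (harmonic, 1 atm) at ωB97M-V/def2-TZVP//B3LYP-D3(BJ)/def2-SVP in the gas phase. The low modes get their own treatment in a barrier that comes to 40.8 kcal/mol above the separated molecules, in free energy (low modes after Grimme, 1 atm) at ωB97M-V/def2-TZVP//B3LYP-D3(BJ)/def2-SVP in the gas phase. The standard state comes last: the harmonic treatment has a barrier that comes to 38.0 kcal/mol above the separated molecules, in free energy (harmonic, 1 M) at ωB97M-V/def2-TZVP//B3LYP-D3(BJ)/def2-SVP in the gas phase, and the low-mode treatment has a barrier that comes to 38.9 kcal/mol above the separated molecules, in free energy (low modes after Grimme, 1 M) at ωB97M-V/def2-TZVP//B3LYP-D3(BJ)/def2-SVP in the gas phase.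

So far every count has started at the separated molecules. The other zero is the complex that the two partners form. From there the calculation has a barrier that comes to 35.3 kcal/mol above the complex of the two partners, in electronic energy at ωB97M-V/def2-TZVP//B3LYP-D3(BJ)/def2-SVP in the gas phase. For the last kind of energy above, the same zero brings a barrier that comes to 33.5 kcal/mol above the complex of the two partners, in free energy (low modes after Grimme, 1 M) at ωB97M-V/def2-TZVP//B3LYP-D3(BJ)/def2-SVP in the gas phase.

Where does the step lead? The path ends with a -56.6 kcal/mol reaction energy between the minima at the two ends of the path, in electronic energy at ωB97M-V/def2-TZVP//B3LYP-D3(BJ)/def2-SVP in the gas phase. The same path shows a -60.3 kcal/mol reaction energy between the minima at the two ends of the path, in electronic energy at B3LYP-D3(BJ)/def2-SVP in the gas phase.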